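`CC/[CH:3]=[CH:1]/[CH2:9][O:8][C:5]#[N:2]>>CC[C@H:3]([CH:1]=[CH2:9])[N:2]=[C:5]=[O:8]`

`COC/[CH:3]=[CH:1]/[CH2:9][O:8][C:5]#[N:2]>>COC[C@H:3]([CH:1]=[CH2:9])[N:2]=[C:5]=[O:8]`

Each of the two reactions drawn here, read from left to right, is a [3,3]-sigmatropic rearrangement of an allylic cyanate or thiocyanate to an isocyanate or isothiocyanate.

Common to the ethyl member and the methoxymethyl member is the allylic cyanate framework: a C1-C3 double bond, a methylene carbon C9 on C1, and on C9 the oxygen O8, which carries the cyano group, with C5 triple-bonded to N2. In each reaction, N2-C3 forms and O8-C9 breaks in the same step, and the reacting atoms form a ring of six atoms at the transition state. C1-C3 drops to a single bond, C9-C1 rises to a double bond, C5-O8 rises to a double bond and N2-C5 drops to a double bond. The one group that is changed sits directly on C3, an atom that gains a bond: an ethyl group in the ethyl member, a methoxymethyl group in the methoxymethyl member. Each product is an isocyanate in which C3 bears N2 of the isocyanate group, the varied group and a vinyl group made up of C1 and C9.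

For either member a barrier is the height above the reactant at its lowest located minimum; the geometries come from B3LYP-D3(BJ)/def2-SVP for both levels; electronic energy and the gas phase apply to every barrier here; a gap is called only where it is larger than 1.0 kcal/mol. The barriers at M06-2X/def2-TZVP are 19.8 kcal/mol for the ethyl member and 21.8 kcal/mol for the methoxymethyl member; between the two lies a gap of 2.0 kcal/mol, the ethyl member being the lower. At ωB97M-V/def2-TZVP, the ethyl member has a barrier of 17.2 kcal/mol and the methoxymethyl member one of 18.9 kcal/mol: the ethyl member has the lower barrier, by 1.7 kcal/mol. Between M06-2X/def2-TZVP and ωB97M-V/def2-TZVP the two barriers move by -2.6 kcal/mol (the ethyl member) and -2.9 kcal/mol (the methoxymethyl member); the gap, the methoxymethyl member's barrier less the ethyl member's, goes from +2.0 kcal/mol to +1.7 kcal/mol: a move of 0.3 kcal/mol. Taking the counted pairs of the class together, 206 pairs of 148 reactions, the median size of a barrier's move is 2.4 kcal/mol, that of a gap's move 0.2 kcal/mol; 0.3 kcal/mol or less is the move of eight gaps in ten; among the 139 pairs with a called gap at M06-2X/def2-TZVP the order is the same at ωB97M-V/def2-TZVP for 134, the other way round for none and too close to call for 5; this pair is one of those counted. Should a further pair of this class come up, the gap at M06-2X/def2-TZVP carries over to ωB97M-V/def2-TZVP as it is, within 0.3 kcal/mol in eight cases of ten; against a gap's 0.2 kcal/mol, a barrier's own median move is 2.4 kcal/mol: twice as much or more; how true either level is lies outside these numbers. Here the gap moves by 0.3 kcal/mol, which is within the allowance of 0.3 kcal/mol; the order of the two holds, with the ethyl member the lower at M06-2X/def2-TZVP as at ωB97M-V/def2-TZVP.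

How often such an estimate holds was counted on some computed cases of the class; for further cases it may hold less often.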